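`[CH:4]#[N+:7][O-:3].CC[C:9](C(C)(C)C)=[S:6]`

Hydrogen alone sits on the carbon C4 of the first molecule, and an ethyl group and a tert-butyl group sit on the thiocarbonyl carbon C9 of the second, as the labelled reaction shows: `[CH:4]#[N+:7][O-:3].CC[C:9](C(C)(C)C)=[S:6]>>CC[C@:9]1(C(C)(C)C)[O:3][N:7]=[CH:4][S:6]1`.

As drawn, from left to right, this step is a 1,3-dipolar cycloaddition of a nitrile oxide to a thiocarbonyl group.

The left side holds two molecules. The nitrile oxide `[CH:4]#[N+:7][O-:3]` is an open chain of three heavy atoms, C4, N7 and O3, with a triple bond C4-N7, a formal positive charge on N7 and a formal negative charge on O3. The thioketone `CC[C:9](=[S:6])C(C)(C)C` has a double bond S6-C9, and its sulfur S6 is terminal. The right side holds one molecule, `CC[C@:9]1(C(C)(C)C)[O:3][N:7]=[CH:4][S:6]1`, whose five-membered ring runs through C9, O3, N7, C4 and S6 and carries no formal charge. Two bonds form: C4-S6 joins the carbon end of the nitrile oxide to the sulfur, and O3-C9 joins its oxygen end to the thiocarbonyl carbon. No link between two labelled atoms is lost outright; what is gone is multiple-bond character. S6-C9 drops to a single bond, and C4-N7 is drawn triple on the left side and double on the right. The formal charges on N7 and O3 are gone as well. C9, drawn flat and double-bonded in the thioketone, is a stereocentre in the ring, and the product is drawn with one configuration at that atom.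

Everything here is at B3LYP-D3(BJ)/def2-SVP in the gas phase, the geometries and harmonic frequencies too; in this class two molecules become one; the two reaction energies told here are taken between the separate, relaxed molecules of the two sides, as the product side's energy less the reactant side's; free energies are for ideal gases at 298.15 K, each species at 1 atm.

This step's reaction energy is -42.5 kcal/mol in electronic energy and -26.2 kcal/mol in free energy: a correction of +16.3 kcal/mol.

+13.8 kcal/mol is the entropy term by itself: two freely moving molecules have become one, which trades translation and rotation for vibration; zero-point energy and thermal enthalpy make up the other +2.5 kcal/mol of the correction.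

Over all 22,021 computed steps in which two molecules become one, whatever their class, none larger than 28 non-hydrogen atoms, the median correction is +18.1 kcal/mol, four in five from +16.1 kcal/mol to +19.7 kcal/mol; for a step whose class is not counted, that gives: electronic reaction energy plus 18.1 kcal/mol, margin 2.0 kcal/mol. That margin comes from the classes counted, most of them cycloadditions, and does not hold for every class: many steps that join two molecules add only about 15 kcal/mol.

Set apart as this class, 71 counted steps show a median correction of +16.5 kcal/mol, with +15.3 kcal/mol to +18.0 kcal/mol for four in five; the step told here stands inside that range.

The reaction energy in free energy of a further step of this class is estimated by its electronic reaction energy plus 16.5 kcal/mol, the margin being 1.5 kcal/mol (how far that range reaches from its median); the margins told here describe the correction's spread, not the reaction energy's accuracy.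

On this step the coarser rule gives -24.4 kcal/mol against -26.2 kcal/mol computed: 1.8 kcal/mol apart, inside the coarser rule's margin of 2.0 kcal/mol.

By the class's rule the estimate is -42.5 kcal/mol plus 16.5 kcal/mol, or -26.0 kcal/mol: a gap of 0.2 kcal/mol to the computed -26.2 kcal/mol, inside that rule's margin of 1.5 kcal/mol; of the two the class's rule lands nearer.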